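`CCC/[C:8](C)=[S+:6]/[O-:5].C[C:3]#[C:7]Br>>CCC[C@@:8]1(C)[S:6][O:5][C:3](C)=[C:7]1Br`

`C/[C:8](c1c(F)c(F)c(F)c(F)c1F)=[S+:6]\[O-:5].C[C:3]#[C:7]Br>>C[C@@:8]1(c2c(F)c(F)c(F)c(F)c2F)[S:6][O:5][C:3](C)=[C:7]1Br`

Each of the two reactions drawn here, read from left to right, is a 1,3-dipolar cycloaddition of a sulfine (a thiocarbonyl oxide) to an alkyne.

The single change between the two structures is the group on C8: a propyl chain in the propyl member, a pentafluorophenyl ring in the pentafluorophenyl member. That group stands directly on a reacting atom: C8 gains a new bond in the cycloaddition. In each member the sulfine is a three-atom unit, C8, S6 and O5, with C8 double-bonded to S6 and O5 singly bonded to S6; S6 carries a formal positive charge and O5 a formal negative one. C8 also bears a methyl group. The alkyne is the same molecule in both members: C3 and C7 are joined by a triple bond, C3 bears a methyl group and C7 a bromine atom. Two bonds form in each member, C8-C7 and O5-C3, and none of the connections drawn in the reactants is lost. C8-S6 drops to a single bond, and C7-C3 drops to a double bond. Each product is a ring of five atoms, S6, O5, C3, C7 and C8, with no formal charge. In it C3 keeps its methyl group and C7 its bromine atom across the ring double bond. C8 becomes a saturated stereocentre, with its configuration defined as drawn, bonded to S6, C7, the methyl group and the propyl or pentafluorophenyl group.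

The energies in both media rest on the geometries optimised in the gas phase; either member's barrier starts from the separated molecules; a gap is called only where it is larger than 1.0 kcal/mol; the barriers are told in electronic energy, all of them at B3LYP-D3(BJ)/def2-SVP.

In the gas phase one finds a barrier of 12.7 kcal/mol for the propyl member and of 11.8 kcal/mol for the pentafluorophenyl member; at 0.9 kcal/mol apart the two are too close to call.

The propyl member's barrier stands at 16.6 kcal/mol and the pentafluorophenyl member's at 14.9 kcal/mol in a conductor-like polarizable continuum model of acetonitrile, a gap of 1.7 kcal/mol with the pentafluorophenyl member as the lower.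

With the change of medium the propyl member's barrier moves by +3.9 kcal/mol and the pentafluorophenyl member's by +3.1 kcal/mol: the gap (the pentafluorophenyl member's barrier less the propyl member's) goes from -0.9 kcal/mol to -1.7 kcal/mol and so moves by 0.8 kcal/mol.

Among 562 counted pairs that 457 reactions of the class form, 3.0 kcal/mol is the median size of a barrier's move and 0.4 kcal/mol that of a gap's; eight of ten gaps move by 1.0 kcal/mol or less; where the gap is called in the gas phase, in 276 pairs, the order holds in the conductor-like model of acetonitrile in 221, turns in 1 and is too close to call in 54; the count holds this pair too.

Should a further pair of this class come up, what the gap is in the gas phase serves as the estimate in the conductor-like model of acetonitrile, and 1.0 kcal/mol is what eight of ten keep within; against a gap's 0.4 kcal/mol, a barrier's own median move is 3.0 kcal/mol: twice as much or more; how true the continuum model is lies outside these numbers.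

With 0.8 kcal/mol, the move of this pair's gap lies within the 1.0 kcal/mol that eight of ten keep; and an order that cannot be called in the gas phase is called in the conductor-like model of acetonitrile: the lower barrier is the pentafluorophenyl member's.

How often such an estimate holds was counted on some computed cases of the class; for further cases it may hold less often.

A basis as small as def2-SVP describes oxidised sulfur poorly. With the geometries unchanged, a better level, ωB97M-V/def2-TZVP, gives gas-phase barriers of 22.5 kcal/mol for the propyl member and 21.8 kcal/mol for the pentafluorophenyl member.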